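`COC[C-:1]([N+:8](C)=[CH2:5])[CH:6]=[C:4](C)[CH3:10]>>COC/[C:1]([N:8](C)[CH3:5])=[CH:6]/[C:4](C)=[CH2:10]`

`CC[C-:1]([N+:8](C)=[CH2:5])[CH:6]=[C:4](C)[CH3:10]>>CC/[C:1]([N:8](C)[CH3:5])=[CH:6]/[C:4](C)=[CH2:10]`

As drawn, from left to right, either reaction is a [1,6] shift of hydrogen from a methyl group, cis to the dipole on the far carbon of the vinyl group, to the methylene end of a vinyl azomethine ylide, giving an N-methyl-1-aminodiene.

The single change between the two structures lies on C1: the methoxymethyl member carries a methoxymethyl group there, and the ethyl member carries an ethyl group. Everything else is drawn alike. Each reactant has a formal negative charge on C1 and a formal positive charge on N8. N8 bears one methyl group and a double bond to the methylene carbon C5. C1 is also bonded to C6, and C6 is double-bonded to C4, which carries two methyl groups; one of these, C10, holds the hydrogen H10. In both members H10-C5 forms and H10-C10 breaks. C10-C4 rises to a double bond and C6-C1 rises to a double bond; C4-C6 drops to a single bond and N8-C5 drops to a single bond. The varied group stands on C1, which is part of neither H10-C5 nor H10-C10: it lies two bonds from C5 through N8 and three bonds from C10 through C6 and C4. Each product carries no formal charge. N8 is an amine nitrogen on C1 with two methyl groups, one of them C5, and C1 keeps the varied group in an aminodiene.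

Two barriers that lie 1.0 kcal/mol or less apart count as too close to call; the two barriers have the same kind of zero: the reactant at its lowest located minimum; the geometries come from the gas phase for both media; all barriers here are electronic energies from one level, B3LYP-D3(BJ)/def2-SVP.

In the gas phase the calculation gives 6.5 kcal/mol for the methoxymethyl member and 5.7 kcal/mol for the ethyl member, a gap of 0.8 kcal/mol: too close to call.

The methoxymethyl member comes to a barrier of 7.2 kcal/mol in a conductor-like polarizable continuum model of toluene, the ethyl member to one of 5.5 kcal/mol: the ethyl member has the lower barrier, by 1.7 kcal/mol.

Between the gas phase and the conductor-like model of toluene the two barriers move by +0.7 kcal/mol (the methoxymethyl member) and -0.2 kcal/mol (the ethyl member); taken as the ethyl member's barrier less the methoxymethyl member's, the gap is -0.8 kcal/mol in the gas phase and -1.7 kcal/mol in the conductor-like model of toluene, a move of 0.9 kcal/mol.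

Taking the counted pairs of the class together, 80 pairs of 81 reactions, a gap moves by 0.2 kcal/mol in the median where a barrier moves by 0.2 kcal/mol (sizes alone), and by 0.3 kcal/mol or less in eight pairs of ten; 42 of the pairs have a gap that is called in the gas phase: in the conductor-like model of toluene the order is kept in 41 of these, turned round in none and too close to call in 1; this pair is among those counted.

As for a further pair of this class, the gap in the gas phase stands for the gap in the conductor-like model of toluene, give or take 0.3 kcal/mol in eight cases of ten; a single barrier moves no further here than a gap: 0.2 kcal/mol in the median against 0.2 kcal/mol; none of these numbers says how accurate the continuum model is.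

The gap of this pair moves by 0.9 kcal/mol, which lies beyond the 0.3 kcal/mol that covers eight cases of ten; and an order that cannot be called in the gas phase is called in the conductor-like model of toluene: the lower barrier is the ethyl member's.

How often such an estimate holds was counted on some computed cases of the class; for further cases it may hold less often.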